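From `C/[C:4]([N:7]=[N+:1]=[N-:5])=[N:2]\c1cccnc1>>C[c:4]1[n:7][n:1][n:5][n:2]1-c1cccnc1` the forecaster reasoned that the azide chain on C4 and the lone pair on N2 stood on the same side of the carbon-nitrogen double bond. As drawn, from left to right, this step is an azide-tetrazole ring closure.

What does the drawing itself fix? C4 bears the methyl group, N2 bears the pyridyl ring, and the chain N7, N1, N5 stands on C4. The one new bond is N2-N5, and it joins the open end of that chain to N2. The product `Cc1nnnn1-c1cccnc1` holds a five-membered ring of one carbon and four nitrogens.

What should the closure cost? The forecaster pictured one concerted motion, with N2 supplying its lone pair as the azide bends. The forecaster judged the main cost to be the bending of the linear azide and, mistakenly, the pyramidalizing of the attacking nitrogen, which in such a closure uses its in-plane lone pair and stays essentially planar. The growing ring should pay back part of that cost. The forecaster expected the methyl group and the pyridyl ring to roughly offset each other. The forecaster concluded that one firm value for the free-energy barrier could be named.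

What should the saddle point look like? The forecaster pictured a pericyclic transition state with the new bond partly formed but still long. The forecaster inferred a definite N2-N5 distance from that picture. The forecaster concluded that the transition state would stand roughly midway along the path.

How high is the climb? Unless something else is named, an energy here is a free energy (harmonic, 1 atm) at ωB97M-V/def2-TZVP on geometries from B3LYP-D3(BJ)/def2-SVP in the gas phase, and a barrier is counted from the minimum at the reactant end of the path. The calculation gives a barrier of 15.3 kcal/mol in free energy (harmonic, 1 atm) above the minimum at the reactant end of the path at ωB97M-V/def2-TZVP//B3LYP-D3(BJ)/def2-SVP in the gas phase. The blind forecast of 19.0 kcal/mol for the barrier in free energy (harmonic, 1 atm) above the minimum at the reactant end of the path at ωB97M-V/def2-TZVP//B3LYP-D3(BJ)/def2-SVP in the gas phase was 3.7 kcal/mol too high.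

And the other end of the path? The closed ring comes with a reaction energy of -14.3 kcal/mol in free energy (harmonic, 1 atm) between the minima at the two ends of the path at ωB97M-V/def2-TZVP//B3LYP-D3(BJ)/def2-SVP in the gas phase.

What lies between the two ends? The path runs in one stage.

How long is the new link at the saddle point? The optimised structure has an N2-N5 distance of 2.15 Å at the transition state. The forecast of 1.97 Å for N2-N5 was 0.18 Å too short. The closed ring then has an N2-N5 distance of 1.36 Å at the product end of the path.

What happens to the charge on the two atoms that meet? By bond order is meant the Wiberg bond order in the IAO basis, by charge the IAO charge, at B3LYP-D3(BJ)/def2-SVP. For N2 the computed values are a charge of -0.32 e on N2 at the reactant end of the path and then a charge of -0.25 e on N2 at the transition state. For N5 the same two points of the path carry a charge of -0.11 e on N5 at the reactant end of the path and then a charge of -0.06 e on N5 at the transition state.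

Where on the path does the saddle point stand? The new link shows a bond order of 0.33 for N2-N5. N2-N5 has covered 25% of the way to its product bond order. Around the rest of the ring, the same structure shows a bond order of 1.16 for C4-N7, a bond order of 1.66 for N2-C4 and a bond order of 2.21 for N1-N5. The blind forecast that the transition state would be central does not hold: the transition state is early.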